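`C[CH:8]=[N+:1]=[N-:3].C[C:2](C)=[CH2:7]>>C[C@H:8]1[N:1]=[N:3][C:2](C)(C)[CH2:7]1`

`COC(=O)[CH:8]=[N+:1]=[N-:3].C[C:2](C)=[CH2:7]>>COC(=O)[C@H:8]1[N:1]=[N:3][C:2](C)(C)[CH2:7]1`

As drawn, from left to right, either reaction is a 1,3-dipolar cycloaddition of a diazo compound to an alkene.

The methyl member and the methoxycarbonyl member start from the same alkene, isobutene: C2 carries two methyl groups and is double-bonded to C7, the methylene end. The partner in each is a diazo compound, a chain of three atoms, C8, N1 and N3, drawn with a double bond from C8 to N1 and another from N1 to N3, a plus charge on N1 and a minus charge on N3. The same two bonds form in both: C8-C7 joins the carbon end of the diazo chain to the methylene end of the alkene, and N3-C2 joins the terminal nitrogen to the carbon with the two methyl groups. C7-C2 drops to a single bond, and C8-N1 drops to a single bond. No atom leaves. One group differs: C8 bears a methyl group in the methyl member and a methoxycarbonyl group, a methyl ester, in the methoxycarbonyl member. That group stands directly on C8, an atom that takes a new bond. Each product is a neutral ring of five atoms, C8, N1, N3, C2 and C7, with the two nitrogens joined by a double bond; the varied group stays on C8 and two methyl groups on C2.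

One set of geometries, from the gas phase, serves both media; the zero of both barriers is the separated molecules; at 1.0 kcal/mol or less a gap counts as too close to call; the kind of energy and the level stay the same throughout: electronic energy, at B3LYP-D3(BJ)/def2-SVP.

The barriers in the gas phase are 12.2 kcal/mol for the methyl member and 16.0 kcal/mol for the methoxycarbonyl member; between the two lies a gap of 3.8 kcal/mol, the methyl member being the lower.

The methyl member's barrier stands at 13.1 kcal/mol and the methoxycarbonyl member's at 17.2 kcal/mol in a conductor-like polarizable continuum model of acetonitrile: the methyl member has the lower barrier, by 4.1 kcal/mol.

The change from the gas phase to the conductor-like model of acetonitrile moves the methyl member's barrier by +0.9 kcal/mol and the methoxycarbonyl member's by +1.2 kcal/mol; the gap between the two, counted as the methoxycarbonyl member's barrier less the methyl member's, changes from +3.8 kcal/mol to +4.1 kcal/mol, by 0.3 kcal/mol.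

Among 120 counted pairs that 137 reactions of the class form, a barrier's move has a median size of 0.8 kcal/mol, a gap's move one of 0.5 kcal/mol, and eight of ten gaps move by no more than 1.1 kcal/mol; where the gap is called in the gas phase, in 100 pairs, the order holds in the conductor-like model of acetonitrile in 95, turns in none and is too close to call in 5; the count takes in this pair too.

When a further pair of the class is taken up, what the gap is in the gas phase serves as the estimate in the conductor-like model of acetonitrile, and eight of ten stay within 1.1 kcal/mol of that; the barriers themselves move somewhat further: 0.8 kcal/mol in the median against 0.5 kcal/mol, less than twice as far; these numbers leave aside how near the continuum model comes to the truth.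

For this pair the gap's move is 0.3 kcal/mol: within the 1.1 kcal/mol that covers eight cases of ten; the methyl member has the lower barrier in the gas phase and in the conductor-like model of acetonitrile alike: the order holds.

How often such an estimate holds was counted on some computed cases of the class; for further cases it may hold less often.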